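I start with what the drawings show. One reactant is `CC(C)[C:1]#[N+:8][O-:3]`. C1 carries an isopropyl group and is triply bonded to N8, which bears a formal positive charge. O3 sits on N8 and bears the formal negative charge. The other reactant is `O=C[C:6](Cl)=[CH2:2]`. C6 carries a chlorine atom and an aldehyde group. C2 is a plain methylene end with two hydrogens. The two carbons are joined by a double bond.

Now the product, `CC(C)[C:1]1=[N:8][O:3][CH2:2][C@:6]1(Cl)C=O`. I trace the ring: C1, N8, O3, C2, C6, and back to C1. Five atoms. So a ring closes, and I can name what has to happen. C1-C6 forms. O3-C2 forms. C1-N8 was drawn triple and is drawn double in the product. C6-C2 drops to a single bond. C6 ends up with four different neighbours: C1, C2, the chlorine and the aldehyde carbon. The formal charges on N8 and O3 are gone in the product.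

The whole reaction, written out once, is `CC(C)[C:1]#[N+:8][O-:3].O=C[C:6](Cl)=[CH2:2]>>CC(C)[C:1]1=[N:8][O:3][CH2:2][C@:6]1(Cl)C=O`. At the transition state the reacting atoms form a ring of five atoms, and the aldehyde carbonyl group is s-trans to the reacting C6-C2 double bond.

My questions. Does the ring close in a single pass, or is there a stop on the way? Where on the path does the transition state lie? How high is it? How long are the two new bonds at points along the way?

I need conventions before any number. For bonding, charges are IAO charges and bond orders are Wiberg bond orders in the IAO basis. For energies, energies are given in electronic energy at B3LYP-D3(BJ)/def2-SVP in the gas phase, unless something else is named, and a barrier is counted from the complex of the two partners.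

I take the shape of the path before anything else. In the calculation, the path runs in one stage. That is settled, and I move on.

Now I walk from the reactant end. I pick a point on the climb and look at the two gaps, C1 to C6 and O3 to C2. Here, 23% into the stretch of the path in which the bonds change, the electronic energy at B3LYP-D3(BJ)/def2-SVP in the gas phase stands at 11.4 kcal/mol above the complex of the two partners; C1-C6 is 2.44 Å long (bond order 0.11), O3-C2 is 2.25 Å long (0.18).

Next I want the top. Where is it? The computed path says that the transition state lies at 43% of the stretch of the path in which the bonds change. As for its character, judged by how far the bond changes have come, the transition state is early.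

How high is it? The saddle point stands for a barrier of 14.7 kcal/mol in electronic energy above the complex of the two partners at B3LYP-D3(BJ)/def2-SVP in the gas phase. On the same geometry, the second level gives a barrier of 16.3 kcal/mol in electronic energy above the complex of the two partners at ωB97M-V/def2-TZVP//B3LYP-D3(BJ)/def2-SVP in the gas phase.

I also want a mark of progress for each new bond. For the carbon-carbon bond, C1-C6 is half changed at 59% of the stretch of the path in which the bonds change. For the oxygen-carbon bond, O3-C2 is half changed at 53% of that stretch.

Past the top, I go on toward the product end. What remains to look at is the ring when it is close to its drawn form, again through the same two distances and their bond orders, and through the energy against the starting complex. Close to the product end, 96% into the stretch of the path in which the bonds change, the electronic energy at B3LYP-D3(BJ)/def2-SVP in the gas phase stands at 19.2 kcal/mol below the complex of the two partners; C1-C6 is 1.64 Å long (bond order 0.88), O3-C2 is 1.54 Å long (0.88).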